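`Cl[C:7]#[N+:3][N-:5]c1ccccc1.C/[CH:4]=[CH:8]/C`

What does exchanging the methyl group on C4 for a methoxy group do to the barrier of this cycloaddition, and what differs at the transition state?

The two reactions as drawn are `Cl[C:7]#[N+:3][N-:5]c1ccccc1.C/[CH:4]=[CH:8]/C>>C[C@H:4]1[C:7](Cl)=[N:3][N:5](c2ccccc2)[C@@H:8]1C` and `Cl[C:7]#[N+:3][N-:5]c1ccccc1.CO/[CH:4]=[CH:8]/C>>CO[C@@H:4]1[C:7](Cl)=[N:3][N:5](c2ccccc2)[C@H:8]1C`. In both, C7 of the nitrile imine carries chlorine and N5 carries the phenyl ring, with N3 between them. On the alkene, C8 carries a methyl group in both members. C4 carries a methyl group in one member and a methoxy group in the other, and that is the one change. Two bonds form, C7-C4 and N5-C8, and a ring of five atoms closes. The changed group sits directly on C4, an atom that gains a bond.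

From these structures the forecaster reasoned that the chlorine on C7 would pull electron density out of the dipole and leave it receptive toward a partner rich in electrons. It reasoned that the oxygen lone pair on C4 would raise the occupied orbital of the alkene strongly, and that the methyl group would do so only mildly. The forecaster expected the stronger orbital interaction to stabilise the transition state of the methoxy member. It also reasoned that C8 would be the nucleophilic end of that alkene, and that sending it to N5 would cost part of the advantage. The forecaster expected the methoxy member to have the lower barrier, by a gap that this mismatch would keep down.

Unless something else is named, an energy here is an electronic energy at ωB97M-V/def2-TZVP on geometries from B3LYP-D3(BJ)/def2-SVP in the gas phase and a barrier is counted from the separated molecules. The blind forecast that the methoxy member would have the lower barrier does not hold: the barrier in electronic energy above the separated molecules at ωB97M-V/def2-TZVP//B3LYP-D3(BJ)/def2-SVP in the gas phase for the methyl member, 4.1 kcal/mol, is lower than that for the methoxy member, 5.5 kcal/mol. As for the size of the gap, the blind forecast of 2.0 kcal/mol for the gap by which the methoxy member would lie below the other, both barriers taken in electronic energy above the separated molecules at ωB97M-V/def2-TZVP//B3LYP-D3(BJ)/def2-SVP in the gas phase, came out 3.4 kcal/mol too large. In the calculation, the barrier in electronic energy above the separated molecules at ωB97M-V/def2-TZVP//B3LYP-D3(BJ)/def2-SVP in the gas phase of the methoxy member lies 1.4 kcal/mol above that of the methyl member. The calculation also finds that the barrier in electronic energy above the separated molecules at B3LYP-D3(BJ)/def2-SVP in the gas phase for the methoxy member, 1.0 kcal/mol, is higher than that for the methyl member, -0.1 kcal/mol.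

Now the transition state of each member. By bond order is meant the Wiberg bond order in the IAO basis, by charge the IAO charge, at B3LYP-D3(BJ)/def2-SVP. The bond to look at then is C7-C4, the one made at the carbon that bears the change. In the optimised structures, C7-C4 at the transition state of the methoxy member, 2.32 Å, is shorter than that bond at the transition state of the methyl member, 2.37 Å. At the other end of the alkene stands N5-C8, and N5-C8 at the transition state of the methoxy member, 2.50 Å, is shorter than that bond at the transition state of the methyl member, 2.58 Å. On the position along the path, the transition state is early in both members. Where the step ends, the reaction energy in electronic energy between the separate, relaxed molecules of the two sides at ωB97M-V/def2-TZVP//B3LYP-D3(BJ)/def2-SVP in the gas phase for the methoxy member, -73.3 kcal/mol, is higher than that for the methyl member, -77.0 kcal/mol.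

The charges remain. At the nitrile imine end, the two members are about the same in the charge on C7 and the charge on N5, all at the transition state. On the alkene, C4 is the atom with the changed group, and the charge on C4 at the transition state of the methyl member, -0.13 e, is more negative than that at the transition state of the methoxy member, 0.07 e. At C8, the charge on C8 at the transition state of the methyl member, -0.11 e, is more positive than that at the transition state of the methoxy member, -0.18 e.

Does the charge on C8 go along with the barrier in this pair?

In this pair the lower barrier in electronic energy above the separated molecules at ωB97M-V/def2-TZVP//B3LYP-D3(BJ)/def2-SVP in the gas phase goes with the less negative charge on C8 at the transition state.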